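A first look at `C[CH2:3]/[C:2](C(F)(F)F)=[CH:4]\[CH:5]=[CH:10]/[CH:8]=[CH2:9]>>C/[CH:3]=[C:2](C(F)(F)F)/[CH:4]=[CH:5]\[CH:10]=[CH:8]/[CH3:9]` goes to the two ends of the carbon chain. The forecaster thought of H3 migrating from the saturated carbon C3 at one end to the terminal methylene carbon C9 at the other. As drawn, from left to right, this step is a [1,7]-sigmatropic hydrogen shift.

The chain runs through C3, C2, C4, C5, C10, C8 and C9. C3 carries H3 and a methyl group, C2 carries the trifluoromethyl group, and C9 is a methylene end. The reactant has its three double bonds at C2-C4, C5-C10 and C8-C9. The H3-C3 bond breaks and the H3-C9 bond forms. C3-C2, C4-C5 and C10-C8 each rise to a double bond, and C2-C4, C5-C10 and C8-C9 each drop to a single bond.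

The forecaster reasoned that the cis arrangement along the chain would let it coil into the helical shape needed for the transfer. The forecaster argued that this shape would add no special conformational penalty to the barrier. A secondary carbon with a methyl group should loosen its hydrogen readily. The unsubstituted methylene end should be the easiest site to receive it. The forecaster judged that the trifluoromethyl group would draw electron density from the pi system and slightly raise the barrier. A concerted pericyclic hydrogen transfer of this type should have its transition state close to the midpoint. The forecaster inferred that the breaking and forming distances would be nearly equal, with the forming one a little longer. The forecaster guessed a figure for the barrier and a distance for each of H3-C3 and H3-C9, and it expected a transition state central along the path.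

The height of the climb comes next. The level is ωB97M-V/def2-TZVP//B3LYP-D3(BJ)/def2-SVP in the gas phase and the energies are given in electronic energy, unless something else is named; a barrier is counted from the reactant at its lowest located minimum. Across the methods tried, the barrier in electronic energy above the reactant at its lowest located minimum in the gas phase, always with the saddle point and the minima on both sides as optimised at B3LYP-D3(BJ)/def2-SVP, comes to 22.6 kcal/mol at B3LYP-D3(BJ)/def2-SVP, 26.8 kcal/mol at M06-2X/6-311+G(d,p), 27.6 kcal/mol at M06-2X/def2-TZVP, 22.8 kcal/mol at PBE0-D3(BJ)/def2-TZVP and 29.1 kcal/mol at ωB97M-V/def2-TZVP. The blind forecast of 22.5 kcal/mol for the barrier in electronic energy above the reactant at its lowest located minimum at ωB97M-V/def2-TZVP//B3LYP-D3(BJ)/def2-SVP in the gas phase came out 6.6 kcal/mol too low. For the surrounding medium, going from the gas phase to the SMD (solvation model based on density) continuum model of acetonitrile at B3LYP-D3(BJ)/def2-SVP, in electronic energy, moves the barrier, counted from the reactant at its lowest located minimum, by 0.3 kcal/mol, which counts as about the same. In the second medium, going from the gas phase to the SMD (solvation model based on density) continuum model of toluene at B3LYP-D3(BJ)/def2-SVP, in electronic energy, moves the barrier, counted from the reactant at its lowest located minimum, by 0.0 kcal/mol, which counts as about the same.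

The geometry of the saddle point is the next question. On the breaking side the path starts with H3-C3 measuring 1.11 Å at the reactant end of the path and reaches H3-C3 measuring 1.35 Å at the transition state. The forecast of 1.40 Å for H3-C3 came out 0.05 Å too long, which counts as a hit. On the forming side the saddle point has H3-C9 measuring 1.37 Å, and the path ends with H3-C9 measuring 1.11 Å at the product end of the path. The blind forecast of 1.45 Å for H3-C9 at the transition state came out 0.08 Å too long, which counts as a hit. H3-C9 at the transition state, 1.37 Å, and H3-C3, 1.35 Å, are about the same.

How far have the bonds come at this point? Bond orders are Wiberg bond orders in the IAO basis and charges are IAO charges, at B3LYP-D3(BJ)/def2-SVP. The two bonds to the migrating hydrogen show an H3-C9 bond order of 0.45 at the transition state and an H3-C3 bond order of 0.46. The chain bonds that end up double show a C3-C2 bond order of 1.30, a C4-C5 bond order of 1.41 and a C10-C8 bond order of 1.45. The chain bonds that end up single show a C2-C4 bond order of 1.42, a C5-C10 bond order of 1.42 and a C8-C9 bond order of 1.37. The departure carbon has -0.23 e on C3 at the reactant end of the path and -0.16 e on C3 at the transition state, and the receiving carbon has -0.27 e on C9 at the reactant end of the path and -0.32 e on C9 at the transition state. Along the path the bonds change in one stage. H3-C9 has made 47% of its change in bond order at the transition state, and H3-C3 has made 51% of its change in bond order. At the transition state, H3-C3 and H3-C9 are about equally far along, with a synchronicity of 0.97 at the transition state. On average the two forming and breaking bonds stand at 49% of their change in bond order at the transition state. The blind forecast that the transition state would be central holds: the saddle point is central.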